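The question is how the reaction `N#CC[N:4]=[N+:5]=[N-:8].COC(=O)C1=CC(=O)[CH:9]=[CH:7]C1=O>>COC(=O)C1=CC(=O)[C@@H:9]2[N:8]=[N:5][N:4](CC#N)[C@@H:7]2C1=O` runs along its path: where its transition state lies, how high its barrier stands, and in what sequence its bonds change.

Two bonds have to be made, N4-C7 and N8-C9, and no pair of atoms is parted. C7-C9 drops to a single bond, and N4-N5 drops to a single bond. As drawn, from left to right, this step is a 1,3-dipolar cycloaddition of an azide to an alkene.

The azide `N#CC[N:4]=[N+:5]=[N-:8]` is a chain of three nitrogen atoms, N4, N5 and N8. N4 carries a methylene group, and that methylene group carries the cyano group. N5 bears the formal positive charge and N8 the formal negative charge. The other partner, `COC(=O)C1=CC(=O)[CH:9]=[CH:7]C1=O`, is a six-membered ring with two ketone groups and an ester group. It holds two ring double bonds: C7-C9 and another at the ring carbon that bears the ester group. C7 and C9 each carry one hydrogen, and each has a ketone carbon as its other ring neighbour. The ketone carbon beside C7 is joined to the ester-bearing ring carbon. In the drawn product `COC(=O)C1=CC(=O)[C@@H:9]2[N:8]=[N:5][N:4](CC#N)[C@@H:7]2C1=O`, N4 is bonded to C7 and N8 to C9, so N4, N5, N8, C9 and C7 close a five-membered ring, fused to the six-membered ring at C7-C9.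

The setting, unless another is named: electronic energy, B3LYP-D3(BJ)/def2-SVP, the gas phase, with a barrier measured from the complex of the two partners. Bond orders are Wiberg bond orders in the IAO basis and charges are IAO charges.

The atoms to watch are N4 and C7 on one side, N8 and C9 on the other. At 2% of the stretch of the path in which the bonds change, the electronic energy at B3LYP-D3(BJ)/def2-SVP in the gas phase is 7.7 kcal/mol above the complex of the two partners, with N4-C7 at 2.52 Å (bond order 0.06), N8-C9 at 2.68 Å (0.04).

Where does the transition state lie? The transition state lies at 51% of the stretch of the path in which the bonds change. Judged by how far the bond changes have come, the transition state is early.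

How high is that transition state? The calculation gives an 18.6 kcal/mol barrier in electronic energy above the complex of the two partners at B3LYP-D3(BJ)/def2-SVP in the gas phase, and beside it stands a 22.1 kcal/mol barrier in electronic energy above the complex of the two partners at ωB97M-V/def2-TZVP//B3LYP-D3(BJ)/def2-SVP in the gas phase.

Do N4-C7 and N8-C9 change together or one after the other? Along the path N4-C7 and N8-C9 change together.

And where on the path is each of these two bonds half changed? N4-C7 is half changed at 59% of the stretch of the path in which the bonds change, and N8-C9 is half changed at 59% of that stretch. The path has a single stage.

The next place to look is again the pair N4 and C7 and the pair N8 and C9. At 74% of the stretch of the path in which the bonds change, the electronic energy at B3LYP-D3(BJ)/def2-SVP in the gas phase is 11.7 kcal/mol above the complex of the two partners, with N4-C7 at 1.79 Å (bond order 0.68), N8-C9 at 1.88 Å (0.67). From the point at 74% of that stretch the energy has 21.8 kcal/mol yet to fall to the minimum at the product end of the path. In the calculation, the step as a whole has a reaction energy that comes to -10.1 kcal/mol in electronic energy between the minima at the two ends of the path at B3LYP-D3(BJ)/def2-SVP in the gas phase.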